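What has to happen to the bonds when these two molecules combine as drawn here: `C=C/[CH:2]=[N+:6](/C)[O-:4].CS(=O)(=O)[C:3]#[N:5]>>C=C[C@H:2]1[N:6](C)[O:4][C:3](S(C)(=O)=O)=[N:5]1`?

To be made are C2-N5 and O4-C3; to be broken outright, none of the drawn connections. C2-N6 drops to a single bond, and N5-C3 drops to a double bond.

As drawn, from left to right, this step is a 1,3-dipolar cycloaddition of a nitrone to a nitrile.

Start with the nitrone, `C=C/[CH:2]=[N+:6](/C)[O-:4]`. Its chain runs from a terminal vinyl group into C2, which carries one hydrogen and is double-bonded to N6. N6 has a formal positive charge and bears a methyl group as well as O4, and O4 has the formal negative charge. These three atoms, C2, N6 and O4, are the reacting end of this molecule, and the vinyl group on C2 keeps its own double bond in the product.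

Now the nitrile, `CS(=O)(=O)[C:3]#[N:5]`. Its reacting atoms are C3 and N5, joined by a triple bond. N5 is the terminal atom and bears nothing else. C3 bears a methylsulfonyl group through a carbon-sulfur bond; the sulfur carries two doubly bonded oxygens and a methyl group, and these atoms stay outside the bond changes.

The ends pair up crosswise: C2 meets N5, and O4 meets C3. In the product, `C=C[C@@H:2]1[N:5]=[C:3](S(C)(=O)=O)[O:4][N:6]1C`, the two new bonds close a ring of five atoms, C2, N5, C3, O4 and N6, and the formal charges are gone. C2 now bears hydrogen, the vinyl group, N5 and N6, and is drawn with one defined configuration.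

Electronic energies in the gas phase, barriers from the separated molecules; both levels on geometries from B3LYP-D3(BJ)/def2-SVP. This step's barrier is 2.8 kcal/mol at B3LYP-D3(BJ)/def2-SVP and 9.2 kcal/mol at B3LYP-D3(BJ)/def2-TZVP: it moves by +6.4 kcal/mol. Eight of ten of the 49 steps of its class computed alike show a move between +4.1 kcal/mol and +5.5 kcal/mol, with a median of +4.9 kcal/mol: this step lies over the upper end of that span. What to allow for on a next step of this class computed alike: 0.8 kcal/mol around the barrier at B3LYP-D3(BJ)/def2-SVP with the class's median added, as in eight of ten or more of these steps. This step's own sum, 7.7 kcal/mol, misses its barrier at B3LYP-D3(BJ)/def2-TZVP by 1.5 kcal/mol: more than the allowance; taken as it is, the barrier at B3LYP-D3(BJ)/def2-SVP misses that at B3LYP-D3(BJ)/def2-TZVP by 6.4 kcal/mol; this step is itself among the 49 steps counted.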